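Question: for the rearrangement `CCC/[CH:4]=[CH:9]/[CH2:1][O:3][CH:7]=[CH2:5]>>CCC[C@@H:4]([CH2:5][CH:7]=[O:3])[CH:9]=[CH2:1]`, how high is the barrier, and what does that word mean once the kind of energy is varied?

Read the structures as drawn. The reactant `[CH2:5]=[CH:7][O:3][CH2:1]/[CH:9]=[CH:4]/CCC` is an ether. O3 carries a vinyl group on one side, C7 joined to the methylene end C5. On the other side O3 carries the methylene carbon C1, which leads on to the alkene carbons C9 and C4. A propyl chain sits on C4. In the product `[CH2:1]=[CH:9][C@H:4]([CH2:5][CH:7]=[O:3])CCC` the bond C5-C4 forms and O3-C1 breaks. C7-O3 rises to a double bond and C1-C9 rises to a double bond. C5-C7 drops to a single bond and C9-C4 drops to a single bond. C4 ends as a stereocentre that bears the propyl chain, and C7 ends as the carbon of an aldehyde. At the transition state the reacting atoms form a ring of six atoms in a chair shape.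

The forecaster reasoned that the carbon-oxygen single bond would have to be cleaved while the new carbon-carbon bond is only partly made. It reasoned that the propyl chain should do little electronically and would raise the barrier slightly. The forecaster argued that a gas-phase setting would leave the ether oxygen unpolarised. For the reaction energy, the forecaster expected the new carbonyl group to make the step clearly exothermic. It reasoned that trading a disubstituted alkene for a terminal one would trim the gain.

Now an energy is needed, and with it a convention: the level is ωB97M-V/def2-TZVP//B3LYP-D3(BJ)/def2-SVP in the gas phase and the energies are given in electronic energy, unless something else is named; a barrier is counted from the reactant at its lowest located minimum. On that footing the saddle point stands at a 33.1 kcal/mol barrier in electronic energy above the reactant at its lowest located minimum at ωB97M-V/def2-TZVP//B3LYP-D3(BJ)/def2-SVP in the gas phase. The blind forecast of 27.0 kcal/mol for the barrier in electronic energy above the reactant at its lowest located minimum at ωB97M-V/def2-TZVP//B3LYP-D3(BJ)/def2-SVP in the gas phase was 6.1 kcal/mol too low. As for the two sides of the equation, the blind forecast of -17.0 kcal/mol for the reaction energy in electronic energy between the separate, relaxed molecules of the two sides at ωB97M-V/def2-TZVP//B3LYP-D3(BJ)/def2-SVP in the gas phase was 1.5 kcal/mol too low, which counts as a hit.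

The same saddle point can be quoted in further kinds of energy. With the vibrations added, going from electronic energy to electronic energy with zero-point energy at B3LYP-D3(BJ)/def2-SVP in the gas phase lowers the barrier, counted from the reactant at its lowest located minimum, by 1.3 kcal/mol. One step on, going from electronic energy to enthalpy at B3LYP-D3(BJ)/def2-SVP in the gas phase lowers the barrier, counted from the reactant at its lowest located minimum, by 1.8 kcal/mol. The free energy then comes out as a 32.9 kcal/mol barrier in free energy (harmonic, 1 atm) above the reactant at its lowest located minimum at ωB97M-V/def2-TZVP//B3LYP-D3(BJ)/def2-SVP in the gas phase. With the low modes treated separately the calculation has a 32.4 kcal/mol barrier in free energy (low modes after Grimme, 1 atm) above the reactant at its lowest located minimum at ωB97M-V/def2-TZVP//B3LYP-D3(BJ)/def2-SVP in the gas phase. The standard state of a free energy names the agreed pressure or concentration at which every species is counted, a molar concentration being the usual choice for dissolved species. Changing that state leads to a 32.4 kcal/mol barrier in free energy (low modes after Grimme, 1 M) above the reactant at its lowest located minimum at ωB97M-V/def2-TZVP//B3LYP-D3(BJ)/def2-SVP in the gas phase.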